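Drawn as `CC[C:1](C)=[N+:6]=[N-:2].O=C[CH:4]=[CH2:7]>>CC[C@@:1]1(C)[N:6]=[N:2][C@H:4](C=O)[CH2:7]1`, the step has a methyl group and an ethyl group on C1 and a formyl group on C4, while C7 carries hydrogen alone. The step drawn here, read from left to right, is a 1,3-dipolar cycloaddition of a diazo compound to an alkene. The diazo compound is a chain of one carbon and two nitrogen atoms with two alkyl groups on its carbon: C1 carries no hydrogen and is doubly bonded to N6, which is doubly bonded to the terminal nitrogen N2. As drawn, N6 bears a formal positive charge and N2 a formal negative charge. The alkene is acrolein, an aldehyde: C4 holds one hydrogen and the formyl group and is doubly bonded to C7, a methylene end. The formyl carbon and its oxygen carry no label, and the carbon-oxygen double bond stands unchanged on both sides of the arrow. Two bonds form. C1-C7 joins the carbon of the diazo unit to the methylene end of the alkene, and N2-C4 joins the terminal nitrogen to the carbon bearing the formyl group. C1-N6 drops to a single bond, and C7-C4 drops to a single bond. N6-N2 is drawn double on both sides of the arrow. At the saddle point the reacting atoms form a ring of five atoms, and the formyl group's carbonyl is s-cis to the reacting C7-C4 double bond. The drawn product is a neutral five-membered ring with no formal charges. In it C1 bears the methyl and ethyl groups beside its two ring bonds, C4 bears hydrogen and the formyl group, and both are stereocentres. Electronic energies in the gas phase, barriers from the complex of the two partners; both levels on geometries from B3LYP-D3(BJ)/def2-SVP. The barriers here count from the complex to which the two molecules first bind: at B3LYP-D3(BJ)/def2-SVP it lies 6.6 kcal/mol below them, and from them the barrier would read -0.7 kcal/mol, a negative number. The depth of the complex is no sharp number here: in a double-zeta basis close partners borrow each other's basis functions, and that lowers both the complex and the transition state by a few kcal/mol against the separated molecules. At B3LYP-D3(BJ)/def2-SVP this step's barrier is 5.9 kcal/mol, at B3LYP-D3(BJ)/def2-TZVP 6.4 kcal/mol: a move by +0.5 kcal/mol. That move has a median of +1.0 kcal/mol in its class (674 steps computed alike) and runs from +0.4 kcal/mol to +1.7 kcal/mol in eight of ten: this step lies inside that span. Add the class's median to a barrier at B3LYP-D3(BJ)/def2-SVP: in eight of ten or more of these steps the sum lay within 0.7 kcal/mol of the barrier at B3LYP-D3(BJ)/def2-TZVP; on a next step of the class allow for as much. For this step the sum is 6.9 kcal/mol and the barrier at B3LYP-D3(BJ)/def2-TZVP 6.4 kcal/mol: 0.5 kcal/mol apart, within the allowance; without the median added the miss is 0.5 kcal/mol; this step is one of the 674 steps counted.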